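Notes to self on `C=C1C(C)(N)[NH:1][CH:2]=[CH:7]1>>C=C1[C@](C)(N)[N@@H+:1]2[C@H:7]1[CH-:2]2`. Start with what the drawing shows. The reactant `C=C1[CH:7]=[CH:2][NH:1]C1(C)N` is a five-membered ring. N1 carries one hydrogen and sits between C2 and the quaternary carbon, which bears a methyl group and an amino group. C2 is doubly bonded to C7, and each of these two carbons has one hydrogen. The other neighbour of C7 is the ring carbon that carries the exocyclic methylene group. N1 and C7 are both attached to C2 and have no bond to each other.

In the product `C=C1[C@@H:7]2[CH-:2][N@@H+:1]2[C@@]1(C)N` the N1-C7 bond forms. That closes a ring of three atoms, N1, C2 and C7, and the remaining four ring atoms now make a four-membered ring sharing the new bond. C2-C7 drops to a single bond. As drawn, N1 ends up with four bonds and a positive charge, and C2 carries the negative charge. Nothing is cleaved.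

What would one expect from this alone? The forecaster reasoned that the nitrogen lone pair is conjugated with the double bond, so pulling it out of conjugation should cost energy up front. It reasoned that N1 would have to reach across C2 to get at C7, compressing the angle there. The forecaster argued that the separated charges would get no help from any surroundings, and that the positive nitrogen next door should be the only support for the carbanion. The forecaster concluded that the product should sit high above the reactant, so the transition state should look like the product. It expected a barrier only a little above the reaction energy. The forecaster thought that a single bonding event should give a path without separate phases.

Now along the path. Two conventions to fix beforehand: barriers are counted from the minimum at the reactant end of the path; unless something else is named they are given in electronic energy, in the gas phase, at B3LYP-D3(BJ)/def2-SVP. Also, the bond orders are of Wiberg's kind, in the IAO basis.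

The thing to watch is the distance between N1 and C7 and what the molecule pays for it. Near the reactant end, at 10% of the stretch of the path in which the bonds change the electronic energy at B3LYP-D3(BJ)/def2-SVP in the gas phase is 84.5 kcal/mol above the minimum at the reactant end of the path, with N1-C7 at 1.96 Å (bond order 0.23).

Where is the top? The calculation says that the transition state lies at 58% of the stretch of the path in which the bonds change. The climb comes out as a barrier of 100.3 kcal/mol in electronic energy above the minimum at the reactant end of the path at B3LYP-D3(BJ)/def2-SVP in the gas phase. On the same geometry the calculation gives a barrier of 94.9 kcal/mol in electronic energy above the minimum at the reactant end of the path at ωB97M-V/def2-TZVP//B3LYP-D3(BJ)/def2-SVP in the gas phase. On the height: the blind forecast of 58.0 kcal/mol for the barrier in electronic energy above the minimum at the reactant end of the path at B3LYP-D3(BJ)/def2-SVP in the gas phase came out 42.3 kcal/mol too low.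

On the position of the saddle point: the blind forecast that the transition state would be late holds: judged by how far the bond changes have come, the transition state is late.

Past the top, look again at the same contact and at the energy. Toward the product end, at 75% of the stretch of the path in which the bonds change the electronic energy at B3LYP-D3(BJ)/def2-SVP in the gas phase is 98.9 kcal/mol above the minimum at the reactant end of the path, with N1-C7 at 1.67 Å (bond order 0.77).

On the course of the bond changes: the blind forecast that the path would run in one stage holds: along the path the bonds change in one stage.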